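Question: for the ring closure `[C:3](=[NH:7])=[CH:2][N:6]=[CH2:5]>>[C-:3]1=[NH+:7][CH2:5][N:6]=[CH:2]1`, how high is the barrier, how long is C5-N7 at the transition state, and where on the path does that transition state lie?

The forecaster could see the two drawn structures, the list of bonds that change, and the level and medium asked for. It could see nothing of the calculation: no energy, no length, no bond order.

What the structures show is this. The reactant `[CH2:5]=[N:6][CH:2]=[C:3]=[NH:7]` is an open chain. C3 carries a double bond to N7 and a double bond to C2, N6 is joined to C2, and the methylene carbon C5 is the other terminus. In the product `[C-:3]1=[NH+:7][CH2:5][N:6]=[CH:2]1` the two ends of the chain are joined, so a ring of five atoms closes. C5-N7 forms as the one new bond. The product is drawn with a formal negative charge on C3 and a formal positive charge on N7.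

The forecaster reasoned that the lone pair on N7 would attack C5 as the electrophilic end of the chain. It thought that a product with separated formal charges should lie well above the neutral open chain in energy. The forecaster concluded that such a closure should have a transition state resembling the product, with the ring already well formed. The new bond was therefore expected to be fairly short at that point. For the barrier, the forecaster argued that the energy of the product and the cost of bending the linear unit at C3 and of pyramidalizing C5 should both count. The forecaster held that good overlap within a five-membered ring should keep the climb from being prohibitive.

Now the calculation, geometry before energy. For the analysis of the bonds, bond orders are Wiberg bond orders in the IAO basis and charges are IAO charges, at B3LYP-D3(BJ)/def2-SVP. The saddle point has C5-N7 at 2.16 Å at the transition state, and the same contact ends as C5-N7 at 1.47 Å at the product end of the path. The calculation gives C5-N7 with a bond order of 0.36 at the transition state, and C5-N7 has covered 35% of the way to its product bond order. Around the ring the calculation gives C2-C3 with a bond order of 1.23, N7-C3 with a bond order of 1.98 and C2-N6 with a bond order of 1.63. The remaining link of the ring is C5-N6 with a bond order of 1.44. On the course of the path, along the path the bonds change in one stage. On the two atoms that join, the calculation puts -0.35 e on N7 at the reactant end of the path and -0.13 e on C5. At the saddle point it puts -0.29 e on N7 at the transition state and -0.16 e on C5.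

For the energies, the level is ωB97M-V/def2-TZVP//B3LYP-D3(BJ)/def2-SVP in the gas phase and the energies are given in electronic energy, unless something else is named; a barrier is counted from the minimum at the reactant end of the path. Between open chain and ring the calculation gives a reaction energy of 0.2 kcal/mol in electronic energy between the minima at the two ends of the path at ωB97M-V/def2-TZVP//B3LYP-D3(BJ)/def2-SVP in the gas phase. At this level the product lies lower, relative to the open chain, than the forecaster had expected. For the climb itself, on this one geometry the barrier in electronic energy above the minimum at the reactant end of the path in the gas phase comes to 30.9 kcal/mol at B3LYP-D3(BJ)/def2-SVP, 36.0 kcal/mol at M06-2X/def2-TZVP and 33.8 kcal/mol at ωB97M-V/def2-TZVP.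

The verdicts go item by item. On the energy: the blind forecast of 30.0 kcal/mol for the barrier in electronic energy above the minimum at the reactant end of the path at ωB97M-V/def2-TZVP//B3LYP-D3(BJ)/def2-SVP in the gas phase came out 3.8 kcal/mol too low. On the new bond: the blind forecast of 2.00 Å for C5-N7 at the transition state came out 0.16 Å too short. On the place of the saddle point along the path: the blind forecast that the transition state would be late does not hold: the transition state is early.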